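`[H]/N=[C:7](\N)[CH:8](/[C:4](C)=[N:9]/[H])[NH2:6]`

In the reactant, C8 carries one hydrogen and three groups: an amino group on N6, an amidine group attached through its central carbon C7, and C4, an imine carbon that bears a methyl group and a double bond to N9, with one hydrogen on N9. The amidine group holds an unlabelled imine nitrogen and an unlabelled amino nitrogen on C7. No atom in the structures carries a formal charge. The reaction as drawn is `[H]/N=[C:7](\N)[CH:8](/[C:4](C)=[N:9]/[H])[NH2:6]>>[H]/N=[C:7](\N)[C:4](C)([NH2:9])/[CH:8]=[N:6]/[H]`. The steps of its class are taken from two public data sets and computed anew: those in which the same pattern of bonds between the same elements forms, breaks and changes in order.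

Reactant and product are isomers. Two bonds form and two break, as two pairs. In the carbon skeleton, C7 passes from C8 to the neighbouring carbon C4: C8-C7 breaks and C4-C7 forms. Between the two nitrogens, H6 passes from N6 to N9: N6-H6 breaks and N9-H6 forms. C8-N6, a single bond as drawn in the reactant, rises to a double bond, and C4-N9 drops to a single bond. At the saddle point the reacting atoms C4, C7, C8, N6, N9 and H6 form a ring of six atoms. The methyl group stays on C4, the hydrogen stays on C8, and the two nitrogens of the amidine group stay on C7, outside the bonds that change. In the product `[H]/N=[C:7](\N)[C:4](C)([NH2:9])/[CH:8]=[N:6]/[H]`, C4 bears the amidine group, the methyl group, an amino group on N9 and C8, and C8 is now an imine carbon joined to N6, which holds one hydrogen.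

Both barriers are electronic energies in the gas phase, counted from the minimum at the reactant end of the path, on geometries from B3LYP-D3(BJ)/def2-SVP. Between B3LYP/def2-SVP and B3LYP-D3(BJ)/def2-SVP this step's barrier moves by -0.2 kcal/mol: from 53.8 kcal/mol to 53.6 kcal/mol. Over 42 steps of the class, computed alike, that change has a median of -0.8 kcal/mol; its middle eight tenths run from -2.1 kcal/mol to +0.1 kcal/mol: this step lies inside that span. What to allow for on a next step of this class computed alike: 1.3 kcal/mol around the barrier at B3LYP/def2-SVP with the class's median added, as in eight of ten or more of these steps. For this step the sum is 53.0 kcal/mol and the barrier at B3LYP-D3(BJ)/def2-SVP 53.6 kcal/mol: 0.6 kcal/mol apart, within the allowance; taken as it is, the barrier at B3LYP/def2-SVP misses that at B3LYP-D3(BJ)/def2-SVP by 0.2 kcal/mol; this step is one of the 42 steps counted.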